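The step under discussion is drawn as `CC[N:8]=[N+:2]=[N-:5].C[C:9](C1CCC1)=[CH2:7]>>CC[N:8]1[N:2]=[N:5][CH2:7][C@@:9]1(C)C1CCC1`. On the azide, N8 bears an ethyl group, N2 in the middle carries the formal positive charge, and N5 at the open end carries the formal negative charge and has no substituent. On the alkene, C9 bears a methyl group and a cyclobutyl ring, and C7 is a methylene end. N8-C9 forms between the two substituted ends, and N5-C7 forms between the two unsubstituted ends. The drawn product closes a five-membered ring. C9-C7 drops to a single bond, and N8-N2 drops to a single bond.

The step drawn here, read from left to right, is a 1,3-dipolar cycloaddition of an azide to an alkene.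

The saddle point and the minima on both sides were optimised at B3LYP-D3(BJ)/def2-SVP in the gas phase, and every other level discussed here is a single point on those geometries. This leaves three open questions. How high is the barrier? How far does its value differ from one level to another on the same structures? And what becomes of the reaction energy across those levels? Unless something else is named, barriers are counted from the separated molecules and given in electronic energy, in the gas phase, at B3LYP-D3(BJ)/def2-SVP.

The shifts come before the values, and the dispersion term stands at their head: at B3LYP-D3(BJ)/def2-SVP, in electronic energy, the D3(BJ) dispersion term lowers the barrier, counted from the separated molecules, by 8.3 kcal/mol. Keeping the same basis set, in electronic energy in the gas phase, the change from B3LYP-D3(BJ)/def2-SVP to PBE0-D3(BJ)/def2-SVP//B3LYP-D3(BJ)/def2-SVP moves the barrier, counted from the separated molecules, by 0.2 kcal/mol: the two values count as about the same. The next entry has another basis set: in electronic energy in the gas phase, the change from B3LYP-D3(BJ)/def2-SVP to M06-2X/6-311+G(d,p)//B3LYP-D3(BJ)/def2-SVP raises the barrier, counted from the separated molecules, by 6.6 kcal/mol. Two levels on a further basis set remain. For the first of them, in electronic energy in the gas phase, the change from B3LYP-D3(BJ)/def2-SVP to ωB97X-D/def2-TZVP//B3LYP-D3(BJ)/def2-SVP raises the barrier, counted from the separated molecules, by 8.7 kcal/mol. For the second, in electronic energy in the gas phase, the change from B3LYP-D3(BJ)/def2-SVP to ωB97M-V/def2-TZVP//B3LYP-D3(BJ)/def2-SVP raises the barrier, counted from the separated molecules, by 7.0 kcal/mol.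

Now the barriers themselves, in the same sequence. The calculation opens with a barrier that comes to 13.6 kcal/mol above the separated molecules, in electronic energy at B3LYP-D3(BJ)/def2-SVP in the gas phase. Leaving out the dispersion term gives a barrier that comes to 21.9 kcal/mol above the separated molecules, in electronic energy at B3LYP/def2-SVP//B3LYP-D3(BJ)/def2-SVP in the gas phase. The next entry is a barrier that comes to 13.8 kcal/mol above the separated molecules, in electronic energy at PBE0-D3(BJ)/def2-SVP//B3LYP-D3(BJ)/def2-SVP in the gas phase. Then comes a barrier that comes to 20.2 kcal/mol above the separated molecules, in electronic energy at M06-2X/6-311+G(d,p)//B3LYP-D3(BJ)/def2-SVP in the gas phase. The fifth entry is a barrier that comes to 22.3 kcal/mol above the separated molecules, in electronic energy at ωB97X-D/def2-TZVP//B3LYP-D3(BJ)/def2-SVP in the gas phase. The sequence closes with a barrier that comes to 20.6 kcal/mol above the separated molecules, in electronic energy at ωB97M-V/def2-TZVP//B3LYP-D3(BJ)/def2-SVP in the gas phase.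

The two ends of the step remain, taken as separate molecules on each side. The sequence opens with a -27.6 kcal/mol reaction energy between the separate, relaxed molecules of the two sides, in electronic energy at B3LYP-D3(BJ)/def2-SVP in the gas phase, and leaving out the dispersion term gives a -18.2 kcal/mol reaction energy between the separate, relaxed molecules of the two sides, in electronic energy at B3LYP/def2-SVP//B3LYP-D3(BJ)/def2-SVP in the gas phase. Next stand a -35.1 kcal/mol reaction energy between the separate, relaxed molecules of the two sides, in electronic energy at PBE0-D3(BJ)/def2-SVP//B3LYP-D3(BJ)/def2-SVP in the gas phase and a -30.7 kcal/mol reaction energy between the separate, relaxed molecules of the two sides, in electronic energy at M06-2X/6-311+G(d,p)//B3LYP-D3(BJ)/def2-SVP in the gas phase. The last two entries are a -28.0 kcal/mol reaction energy between the separate, relaxed molecules of the two sides, in electronic energy at ωB97X-D/def2-TZVP//B3LYP-D3(BJ)/def2-SVP in the gas phase and a -29.9 kcal/mol reaction energy between the separate, relaxed molecules of the two sides, in electronic energy at ωB97M-V/def2-TZVP//B3LYP-D3(BJ)/def2-SVP in the gas phase.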